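The structures in `N#Cc1cccc([N:3]=[N+:9]=[N-:8])c1.C/[CH:6]=[CH:2]\[N+](=O)[O-]>>C[C@@H:6]1[N:8]=[N:9][N:3](c2cccc(C#N)c2)[C@@H:2]1[N+](=O)[O-]` show which groups sit on the reacting atoms. In the azide, N3 carries the benzene ring, and that ring bears a cyano group meta to the azide; N9 is the central nitrogen, drawn with a positive formal charge, and N8 is the terminal one, drawn with a negative formal charge. In the alkene, C2 carries the nitro group and C6 the methyl group, and these two groups are drawn on the same side of the double bond. Each end of the azide meets one alkene carbon in the drawn product: N3 is bonded to C2, the carbon with the nitro group, and N8 is bonded to C6, the carbon with the methyl group. Two bonds form, N3-C2 and N8-C6. The bond N3-N9 drops to a single bond, and C2-C6 drops to a single bond as well. In the product N9 still stands between N3 and N8, and C2 stays joined to C6. The product as drawn holds a five-membered ring, with the nitro group and the methyl group as substituents on it. The benzene ring with its cyano group is attached to that ring through a single nitrogen.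

As drawn, from left to right, this step is a 1,3-dipolar cycloaddition of an azide to an alkene.

The energies and the progress of the bonds are matters for the calculation. The level is B3LYP-D3(BJ)/def2-SVP in the gas phase, the energies are given in electronic energy and a barrier is counted from the complex of the two partners, unless something else is named. The bond orders are of Wiberg's kind, in the IAO basis. The path runs in one stage. The two bonds to look at along the path are N3-C2 and N8-C6: once 26% of the stretch of the path in which the bonds change lies behind, the electronic energy at B3LYP-D3(BJ)/def2-SVP in the gas phase has come to 17.2 kcal/mol above the complex of the two partners; N3-C2 measures 2.33 Å (bond order 0.15), N8-C6 measures 2.21 Å (0.22).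

Where does the transition state lie? The transition state comes at 44% of the stretch of the path in which the bonds change. How high is the barrier at that point? The calculation gives a barrier of 20.5 kcal/mol at B3LYP-D3(BJ)/def2-SVP in the gas phase, in electronic energy, above the complex of the two partners, beside a barrier of 24.3 kcal/mol at ωB97M-V/def2-TZVP//B3LYP-D3(BJ)/def2-SVP in the gas phase, in electronic energy, above the complex of the two partners. How far have the two forming bonds come there? The two forming bonds have made 38% of their change in bond order at the transition state, on average: by that measure (under 40% early, over 60% late) it is early; where it lies on the way, in per cent of the stretch, is another measure.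

Then the bonds to look at are again N3-C2 and N8-C6: once 97% of the stretch of the path in which the bonds change lies behind, the electronic energy at B3LYP-D3(BJ)/def2-SVP in the gas phase has come to 7.7 kcal/mol below the complex of the two partners; N3-C2 measures 1.55 Å (bond order 0.91), N8-C6 measures 1.50 Å (0.96). The path goes on beyond the point at 97% of that stretch: the energy there is still 13.8 kcal/mol above the minimum at the product end of the path. In the calculation the step has a -21.5 kcal/mol reaction energy at B3LYP-D3(BJ)/def2-SVP in the gas phase, in electronic energy, between the minima at the two ends of the path.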